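The question is which bonds the step `CCC[C:4](=O)[N:5](C)/[C:6](C)=[N:1]/CC>>CCC[C:4](=O)[N:1](CC)/[C:6](C)=[N:5]/C` makes and breaks, and what the calculation gives for its barrier. The step drawn here, read from left to right, is a 1,3-shift of an acyl group between the two nitrogens of an amidine. The bond C4-N1 forms and the bond C4-N5 breaks. C4 is the carbonyl carbon of the butanoyl group, and it passes from N5 to N1 with its oxygen and its propyl chain. In the reactant, N5 carries three substituents: C4, a methyl group and C6. N1 is the imine nitrogen of the reactant, double-bonded to C6 and carrying an ethyl group. C6 is the amidine carbon, with a methyl group as its third substituent. In the product the two nitrogens have exchanged roles: N1 carries C4, its ethyl group and C6, while N5, with its methyl group, is the imine nitrogen. N5-C6 rises to a double bond, and C6-N1 drops to a single bond. Reactant and product are isomers, and neither carries a formal charge.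

As its zero a barrier has the reactant at its lowest located minimum; barriers are told in electronic energy, at B3LYP-D3(BJ)/def2-SVP; the geometries are those optimised in the gas phase, and a solvent model enters by single-point energies on them. For this step a barrier of 30.3 kcal/mol in the gas phase stands beside one of 28.3 kcal/mol in a conductor-like polarizable continuum model of toluene, a shift of -2.0 kcal/mol with the change of medium. Among the steps counted for the class, 86 in all, the shifts centre on a median of -1.1 kcal/mol, with eight of ten inside -2.0 kcal/mol to -0.4 kcal/mol; this step belongs to those counted and lies at the lower edge of that span. When a further step of the class is taken up, the barrier in the conductor-like model of toluene is estimated as the one in the gas phase less 1.1 kcal/mol; that estimate has a margin of 0.9 kcal/mol (so far does the span reach from its median); the margin is as wide as the shift scatters in the class and says nothing of a model's accuracy; the margin of this class is larger than half of its median shift (0.9 kcal/mol against 1.1 kcal/mol): in eight of ten counted steps the barrier shifts the same way, by -2.0 kcal/mol at one end and -0.4 kcal/mol at the other. For the step at hand, 30.3 kcal/mol less 1.1 kcal/mol gives 29.2 kcal/mol; the calculation in the conductor-like model of toluene gives 28.3 kcal/mol; the two lie 0.9 kcal/mol apart, inside the margin; with nothing taken off the gap would be 2.0 kcal/mol.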